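Bonds to make and break in `Cc1cccc([C:8]#[N+:9][S-:4])c1.CS[C:3]#[CH:2]>>CS[c:3]1[s:4][n:9][c:8](-c2cccc(C)c2)[cH:2]1`: C8-C2 forms, S4-C3 forms, and no bond breaks outright.

The step drawn here, read from left to right, is a 1,3-dipolar cycloaddition of a nitrile sulfide to an alkyne.

Now the partners, atom by atom. The nitrile sulfide is `Cc1cccc([C:8]#[N+:9][S-:4])c1`. Its reacting chain is C8, N9, S4 in a row: C8 is triple-bonded to N9, N9 carries the formal plus charge, and S4 at the end of the chain carries the formal minus charge. N9 and S4 bear no further groups. C8 bears an aryl group, a benzene ring joined directly to C8, with a methyl group meta to that joint. The aryl group stays on C8 from start to finish.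

The alkyne is `CS[C:3]#[CH:2]`. C3 and C2 are its two triple-bonded carbons. C2 is the terminal one and bears a single hydrogen. C3 bears a sulfur atom, and that sulfur bears a methyl group, so a methylsulfanyl group stands directly on C3. This sulfur carries no label and none of its bonds change. Note to self: keep it apart from S4, the sulfur that ends up in the ring.

The pairing as drawn: C8, the carbon with the aryl group, bonds to C2, the carbon with the hydrogen. S4 bonds to C3, the carbon with the methylsulfanyl group.

The product is `CS[c:3]1[s:4][n:9][c:8](-c2cccc(C)c2)[cH:2]1`. It holds a five-membered ring of one sulfur, one nitrogen and three carbons. Walking round it: S4 to N9, N9 to C8, C8 to C2, C2 to C3, C3 back to S4. The aryl group is on C8, the hydrogen on C2, the methylsulfanyl group on C3, and S4 and N9 bear no groups. C2 stands between the two substituted ring carbons, and C3 is the ring carbon bonded to S4.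

The other two changes: C8-N9 and C2-C3 each start as triple bonds in the drawings and end as bonds inside the ring. Every atom of both partners ends up in the product: two molecules in, one molecule out.

Energies are electronic, at B3LYP-D3(BJ)/def2-SVP in the gas phase, counted from the complex of the two partners; how far a bond has come means the share made of its change in Wiberg bond order between the path's two ends.

The step has a barrier of 11.6 kcal/mol and a reaction energy of -74.0 kcal/mol.

The saddle point has C8-C2 at 2.24 Å (bond order 0.25) and S4-C3 at 2.83 Å (bond order 0.19).

18%: so far, on the mean, the two forming bonds have come at the saddle point; over 205 steps of the class, computed alike, the median is 18%, and the middle eight tenths run from 16% to 20%: this step lies inside that span.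

Up to a reaction energy of -75.4 kcal/mol, their median, these steps make up the more downhill half, with saddle points at a median of 17%; the other half at 19%: in this class the bonds have come less far at the saddle points of the more downhill steps; this step is of the less downhill half.

Beside two other classes computed alike, from the most downhill on, each with its median reaction energy and the median of how far the bonds have come at its saddle points: this step's own class, 205 steps: -75.4 kcal/mol, 18%; 120 steps of the kind a propargyl Claisen-type [3,3]-sigmatropic rearrangement to an allene: -24.9 kcal/mol, 38%; 44 steps of the kind a loss of carbon dioxide from a 1,3,4-oxathiazol-2-one to a nitrile sulfide: +8.6 kcal/mol, 62%.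

Within 2 points of the median of this step's class: there lie eight of ten or more of its steps, and so much a next step of the class has to allow for; less far the more downhill that next step is.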